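The forecaster thought first of a four-centre addition of an aldehyde carbon-hydrogen bond across an alkene. I want to go through that thought before I look at anything computed.

I start with what is drawn. Partner A is `C[CH:7]=O`, which bears H7 and C7, and partner B is `[H]/N=C\[C:4](=[CH2:3])C`, which bears C3 and C4. The whole step is `C[CH:7]=O.[H]/N=C\[C:4](C)=[CH2:3]>>[H]/N=C\[CH:4](C)[CH2:3][C:7](C)=O`. C3 is the terminal methylene carbon. C4 is the carbon next to it, and it bears a methyl group and the imine carbon. H7 is the formyl hydrogen on C7. From the drawing, C3-C7 forms. C4-H7 forms. C7-H7 breaks. The double bond C4-C3 drops to a single bond. The product keeps its carbonyl group, now flanked by two carbons. The four reacting atoms make a ring of four atoms at the saddle point.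

Now the forecaster's reasoning. The forecaster argued that such a four-membered array would be geometrically awkward and orbitally unfavourable. It reasoned that the hydrogen would have to pass between two carbons, which it mistakenly described as themselves joining (H7 passes from C7 to C4, while C7 joins C3), and that the angle at the hydrogen would lie a long way from linear. It expected this to push the barrier very high. The forecaster thought the substituents would help only a little. It pictured the methylene end as the more open terminus of the alkene and mistook it for the more nucleophilic one, though the conjugated imine makes that end electrophilic. It pictured the acyl carbon as the electrophilic one, and it expected the carbon-carbon bond to develop between these two. It reasoned that any radical or cationic character growing on the inner alkene carbon would be steadied by the imine and the methyl group. The forecaster concluded that the four-centre array would still decide the height of the barrier.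

On geometry, the forecaster expected the carbon-carbon bond to be advanced but still long. It guessed that the hydrogen would be roughly midway in its transfer to the inner carbon. It reasoned that the breaking bond to hydrogen would be stretched to a like degree. With every coordinate partly developed, it expected a saddle point lying between the two ends of the path.

That is the forecast. Now I go through the calculation, item by item.

I take the carbon-carbon contact to begin with. The optimised saddle point has C3-C7 at 1.64 Å at the transition state, and the path ends with C3-C7 at 1.52 Å at the product end of the path. On this distance, the blind forecast of 2.15 Å for C3-C7 at the transition state is 0.51 Å longer than the calculated value.

Next the hydrogen. Where does it sit? At the start I find C7-H7 at 1.12 Å at the reactant end of the path. The saddle point then shows C7-H7 at 1.22 Å at the transition state and C4-H7 at 1.80 Å. The forecast of 1.45 Å for C4-H7 is 0.35 Å shorter than the calculated value.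

Lengths are one measure. I also want bond orders. A word on definitions: bond orders are Wiberg bond orders in the IAO basis and charges are IAO charges, at B3LYP-D3(BJ)/def2-SVP. For the carbon-carbon bond, C3-C7 has covered 80% of the way to its product bond order at the transition state. For the new bond to hydrogen, C4-H7 has covered 19% of the way to its product bond order. For the old one, C7-H7 has covered 26% of the way to its product bond order. As to the sequence, along the path C3-C7 changes before C4-H7. The former double bond stands at a C4-C3 bond order of 1.10 at the transition state. I also note a synchronicity of 0.53 at the transition state.

How far along is the whole event? In the computed bond orders, the three forming and breaking bonds have made 42% of their change in bond order on average at the transition state. Concerning the place of the saddle point on the path, the blind forecast that the transition state would be central holds: this is a central transition state.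

Now the energy. I fix the convention: unless something else is named, an energy here is an electronic energy at ωB97M-V/def2-TZVP on geometries from B3LYP-D3(BJ)/def2-SVP in the gas phase, and a barrier is counted from the complex of the two partners. What does it cost to bend each molecule into shape? In the fragment analysis, the electronic distortion energy of partner A at B3LYP-D3(BJ)/def2-SVP in the gas phase, 36.7 kcal/mol, is larger than that of partner B, 18.4 kcal/mol. Against that cost stands an electronic interaction energy of -9.5 kcal/mol between the two distorted partners at the transition state at B3LYP-D3(BJ)/def2-SVP in the gas phase. The step as a whole comes with a -22.4 kcal/mol reaction energy in electronic energy between the minima at the two ends of the path at ωB97M-V/def2-TZVP//B3LYP-D3(BJ)/def2-SVP in the gas phase.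

The climb is left. Counted from the free molecules, the calculation gives a barrier of 45.5 kcal/mol in electronic energy above the separated molecules at B3LYP-D3(BJ)/def2-SVP in the gas phase. The number I was after is a barrier of 55.1 kcal/mol in electronic energy above the complex of the two partners at ωB97M-V/def2-TZVP//B3LYP-D3(BJ)/def2-SVP in the gas phase. Set against it, the blind forecast of 52.0 kcal/mol for the barrier in electronic energy above the complex of the two partners at ωB97M-V/def2-TZVP//B3LYP-D3(BJ)/def2-SVP in the gas phase lies 3.1 kcal/mol under the calculated value.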